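In `C[Si](C)(C)O[C@@H:8]([O:1][CH:7]=[CH2:2])[CH:6]=[CH2:9]` the carbon C8 carries three things besides its hydrogen: the trimethylsiloxy group, the vinyloxy oxygen O1 and the vinyl group that begins at C6. O1 is bonded to C7, which is doubly bonded to the methylene end C2; C6 is doubly bonded to the methylene end C9. Both ends bear hydrogens alone. On the way to `C[Si](C)(C)O/[CH:8]=[CH:6]\[CH2:9][CH2:2][CH:7]=[O:1]` the bond C2-C9 forms and O1-C8 breaks. C7-O1 rises to a double bond, and so does C8-C6, while C2-C7 drops to a single bond, as does C6-C9. The reacting atoms make up a ring of six atoms at the transition state, in a chair shape.

The forecaster reasoned that C8 would take on partial positive character as its bond to O1 gives way. It thought that the lone pairs of the siloxy oxygen on that carbon should steady this charge, so that the barrier should lie below that of an allyl vinyl ether without such a group. For the reaction energy the forecaster argued that the trade of a carbon-oxygen single bond and a carbon-carbon double bond for a carbonyl group and a carbon-carbon single bond should release energy. It expected the loss of the two-oxygen carbon to take back part of this, and it expected the silyl enol ether to return some.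

On conventions, barriers are counted from the reactant at its lowest located minimum; unless something else is named they are given in electronic energy, in the gas phase, at ωB97M-V/def2-TZVP//B3LYP-D3(BJ)/def2-SVP. For the saddle point the calculation finds a barrier of 30.4 kcal/mol in electronic energy above the reactant at its lowest located minimum at ωB97M-V/def2-TZVP//B3LYP-D3(BJ)/def2-SVP in the gas phase. As to the height of the climb, the blind forecast of 25.0 kcal/mol for the barrier in electronic energy above the reactant at its lowest located minimum at ωB97M-V/def2-TZVP//B3LYP-D3(BJ)/def2-SVP in the gas phase lies 5.4 kcal/mol under the calculated value. The blind forecast of -14.0 kcal/mol for the reaction energy in electronic energy between the separate, relaxed molecules of the two sides at ωB97M-V/def2-TZVP//B3LYP-D3(BJ)/def2-SVP in the gas phase lies 1.4 kcal/mol over the calculated value and counts as a hit.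

The same saddle point can be quoted in other kinds of energy. Zero-point energy is the vibrational energy that a molecule keeps even in its lowest vibrational state. Once it is included, going from electronic energy to electronic energy with zero-point energy at B3LYP-D3(BJ)/def2-SVP in the gas phase moves the barrier, counted from the reactant at its lowest located minimum, by 0.8 kcal/mol, which counts as about the same. One step on, going from electronic energy to enthalpy at B3LYP-D3(BJ)/def2-SVP in the gas phase lowers the barrier, counted from the reactant at its lowest located minimum, by 1.4 kcal/mol. With the harmonic treatment of all modes, going from electronic energy to free energy (harmonic, 1 atm) at B3LYP-D3(BJ)/def2-SVP in the gas phase moves the barrier, counted from the reactant at its lowest located minimum, by 0.5 kcal/mol, which counts as about the same. Where the low modes are handled after Grimme, going from electronic energy to free energy (low modes after Grimme, 1 atm) at B3LYP-D3(BJ)/def2-SVP in the gas phase moves the barrier, counted from the reactant at its lowest located minimum, by 0.1 kcal/mol, which counts as about the same. At the other standard state the computed result is a barrier of 30.9 kcal/mol in free energy (harmonic, 1 M) above the reactant at its lowest located minimum at ωB97M-V/def2-TZVP//B3LYP-D3(BJ)/def2-SVP in the gas phase.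

There remains the starting point of the count, and the path's own end gives a barrier of 30.4 kcal/mol in electronic energy above the minimum at the reactant end of the path at ωB97M-V/def2-TZVP//B3LYP-D3(BJ)/def2-SVP in the gas phase.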